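`C[C:6](=[O:2])[C:3](C)=[C:5](N)N`

Start with the ring of four reacting atoms at the saddle point, C3, C5, O2 and C6, in the step `C[C:6](=[O:2])[C:3](C)=[C:5](N)N>>C[C:6]1=[C:3](C)[C:5](N)(N)[O:2]1`. The steps classed with this one are steps that start from one molecule, taken from a public data set and computed anew; they share one pattern of bonds with it: a carbon-oxygen bond forms, a carbon-carbon single bond becomes a double bond, a carbon-carbon double bond becomes a single bond and a carbon-oxygen double bond becomes a single bond. Of a structure only the changing bonds, and which of them have an atom in common, decide on membership; 8 non-hydrogen atoms is the largest member's size. What do you have at the start? You have an open chain with no ring in it. C6 carries a methyl group and a double bond to O2, and a single bond joins it to C3. C3 carries a methyl group of its own and a double bond to C5. And C5? It carries two amino groups. Now, which bonds change, and where do they meet? Look at O2 first: C5-O2 forms, and C6-O2 drops to a single bond. Now look at C3: C5-C3 drops to a single bond, and C6-C3 rises to a double bond. What is new in the product, `C[C:6]1=[C:3](C)[C:5](N)(N)[O:2]1`? You now find a ring of four atoms, with O2 as its one member that is not carbon. C5 bears O2 and both amino groups, and all four of its bonds are single bonds. The two barriers told here count from the minimum at the reactant end of the path; in this class one molecule passes through the saddle point; all at B3LYP-D3(BJ)/def2-SVP in the gas phase, the geometries and harmonic frequencies too. The zero-point energy is the vibrational energy left at absolute zero; the saddle point's share less the starting point's is added to the electronic barrier. This step's barrier is 38.2 kcal/mol in electronic energy and 37.4 kcal/mol with zero-point energy: a correction of -0.8 kcal/mol. Over 108 counted steps of the class: a median correction of -0.9 kcal/mol, -1.6 kcal/mol to -0.3 kcal/mol for four in five; this step's correction lies inside that range. An estimate for a further step of the class: its electronic barrier with 0.9 kcal/mol taken off, give or take 0.7 kcal/mol; at least four counted steps in five bear that out. Here: 37.3 kcal/mol with the median correction, 37.4 kcal/mol by the calculation: 0.1 kcal/mol apart, inside the margin.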